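For the reaction `CN(C)[CH2:6][CH2:3][N+:4](C)(C)[O-:1]>>CN(C)[CH:6]=[CH2:3].C[N:4](C)[OH:1]`, which bonds are made and broken, and how high is the barrier of this step?

H6-O1 must form, and H6-C6 and C3-N4 must break. As drawn, from left to right, this step is a Cope elimination. The reactant, `CN(C)[CH2:6][CH2:3][N+:4](C)(C)[O-:1]`, is an open chain in which C6 and C3 stand between two nitrogen atoms. C6 carries the dimethylamino group, H6 and one further hydrogen. C3 is a methylene group bonded to N4. N4 bears two methyl groups and O1, with a formal positive charge on N4 and a formal negative charge on O1; the molecule is neutral overall. One molecule gives two. C6-C3 rises to a double bond. That double bond stands in `[CH2:3]=[CH:6]N(C)C`, where C6 bears the dimethylamino group and one hydrogen, and C3 bears two hydrogens. In `C[N:4](C)[OH:1]`, O1 bears N4 and the former H6, and both atoms are free of formal charge.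

In this class one molecule passes through the saddle point; its barriers here are measured from the reactant at its lowest located minimum, at B3LYP-D3(BJ)/def2-SVP, on that level's own geometries and harmonic frequencies, the gas ideal at 1 atm, 298.15 K. Three terms lead from the electronic barrier to the free energy of activation: zero-point energy, thermal enthalpy, and minus the temperature times the entropy, each as a change. In electronic energy the barrier is 20.1 kcal/mol, in free energy 15.5 kcal/mol: this step's correction comes to -4.6 kcal/mol. One molecule keeps its translation and nearly all its rotation: the entropy term alone comes to -0.2 kcal/mol. Counted over 86 of the class's steps, the correction has a median of -4.5 kcal/mol; the middle four fifths reach from -5.5 kcal/mol to -3.5 kcal/mol; the step told here lies inside that range. The electronic barrier of a further step, lowered by 4.5 kcal/mol, estimates the barrier in free energy; the margin, 1.0 kcal/mol, was enough for at least four in five counted steps. Here: 15.6 kcal/mol with the median correction, 15.5 kcal/mol by the calculation: 0.1 kcal/mol apart, inside the margin. With the geometries unchanged, a better level, ωB97M-V/def2-TZVP, gives this step an electronic barrier of 27.9 kcal/mol.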